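What sits on the reacting atoms of `COCc1cc[c:2](-[c:1]2[n:7][o:3][c:8](=O)[o:4]2)cn1>>COCc1cc[c:2]([N:7]=[C:1]=[O:4])cn1.O=[C:8]=[O:3]`? C1 carries the pyridine ring through C2 and is bonded to N7 and O4 of the dioxazolone. C8 carries a carbonyl oxygen that bears no label and is bonded to O3 and O4. N7, O3 and O4 carry no group of their own: each lies between two ring neighbours. C2 is a carbon of the pyridine ring, two ring bonds from the ring nitrogen, and the ring carbon opposite C2 bears a methoxymethyl group.

The step drawn here, read from left to right, is a loss of carbon dioxide from a dioxazolone to an isocyanate (the Lossen type).

Which molecules stand on each side? On the left stands a single molecule, the pyridine with its dioxazolone, a five-membered ring running C1, N7, O3, C8, O4 and back to C1. On the right stand two molecules. One is the pyridyl isocyanate, in which the chain C2, N7, C1, O4 leaves the pyridine ring. The other is carbon dioxide, with C8 between O3 and the oxygen that bears no label.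

Which bonds are new, and which are gone? One bond forms, C2-N7. Three bonds break: C2-C1, N7-O3 and C8-O4. C2 passes from C1 to N7, and the pyridine ring now carries nitrogen at that carbon.

Which bonds stay and change their drawn order? C1-O4 rises to a double bond in the isocyanate, and O3-C8 rises to a double bond in carbon dioxide.

Only the level of the energy changes: the geometries are those of B3LYP-D3(BJ)/def2-SVP; reaction energies are differences between the separate, relaxed molecules of the two sides; the comparison is of electronic energies in the gas phase. This step's reaction energy is -40.1 kcal/mol at M06-2X/def2-TZVP and -38.4 kcal/mol at ωB97M-V/def2-TZVP; that is a shift of +1.7 kcal/mol. Over 256 counted steps of this class, the shift has a median of +1.6 kcal/mol, eight of ten from +1.4 kcal/mol to +1.9 kcal/mol; among those counted, this step lies inside that span. On a further step of the class, the class's rule gives its reaction energy at ωB97M-V/def2-TZVP as the one at M06-2X/def2-TZVP plus 1.6 kcal/mol, allowing 0.3 kcal/mol (how far the span above reaches from its median); it is the shift's spread that the margin measures: how near either level comes to the true value is another matter. On this step: -40.1 kcal/mol plus 1.6 kcal/mol gives -38.5 kcal/mol; the calculation at ωB97M-V/def2-TZVP has -38.4 kcal/mol; 0.1 kcal/mol apart, inside the margin.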